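How far along are the bonds that form and break when this step crosses its saddle point? I write the drawing down: `c1n[c:3](C2CCC2)[n:7][n:5][cH:9]1.CCO[C:4]#[CH:2]>>CCO[c:4]1[cH:9]cn[c:3](C2CCC2)[cH:2]1.[N:7]#[N:5]`. The step drawn here, read from left to right, is a Diels-Alder reaction of a triazine or pyridazine with an alkyne in which dinitrogen leaves in the same kinetic step. From the saddle point the path followed at this level leads down to the aromatic ring and dinitrogen and passes the bicyclic adduct's geometry without stopping at a minimum.

I read the ring. It has six atoms, three of them nitrogen. C3 carries the cyclobutyl group and C9 carries a hydrogen. N7 and N5 stand between them. On the alkyne, C4 carries the ethoxy group and C2 carries a hydrogen. Now I count the changes. C9-C4 forms. C3-C2 forms. C9-N5 breaks. N7-C3 breaks. N5 and N7 leave as dinitrogen. The new ring has six atoms, one of them nitrogen.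

I ask about the new bonds. Does the one at the ethoxy carbon or the one at the cyclobutyl carbon have the shorter distance at the saddle point? In the optimised structure, C9-C4 at the transition state, 2.15 Å, is shorter than C3-C2, 2.21 Å. Next, the ring bonds that must go. The ring starts with C9-N5 measuring 1.33 Å at the reactant end of the path and N7-C3 measuring 1.34 Å. At the saddle point, C9-N5 at the transition state, 1.38 Å, and N7-C3, 1.39 Å, are about the same.

Distances are one measure. I want progress too. The charges are IAO charges and the bond orders are of Wiberg's kind, in the IAO basis, at B3LYP-D3(BJ)/def2-SVP. C9-C4 has covered 24% of the way to its product bond order at the transition state, and C3-C2 has covered 23% of the way to its product bond order. What about the breaking pair? C9-N5 has covered 15% of the way to its product bond order, and N7-C3 has covered 15% of the way to its product bond order. I check the nitrogen pair and the alkyne carbons: the structure has an N5-N7 bond order of 1.62 and a C4-C2 bond order of 2.35. Where does that place the saddle point? The four forming and breaking bonds have made 19% of their change in bond order on average, and the transition state is early.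

Which bonds move in which sequence? Here, along the path C9-N5 lags behind C9-C4, and along the path C3-C2 changes before N7-C3. And the shape of the path? The path runs in two stages through a single transition state, with no minimum between them.

I turn to the energy. Energies are given in electronic energy at B3LYP-D3(BJ)/def2-TZVP//B3LYP-D3(BJ)/def2-SVP in the gas phase and a barrier is counted from the separated molecules, unless something else is named. The computed climb is a 22.0 kcal/mol barrier at B3LYP-D3(BJ)/def2-TZVP//B3LYP-D3(BJ)/def2-SVP in the gas phase, in electronic energy, above the separated molecules. Where does the step end? The calculation closes it with a reaction energy of -106.6 kcal/mol at B3LYP-D3(BJ)/def2-TZVP//B3LYP-D3(BJ)/def2-SVP in the gas phase, in electronic energy, between the separate, relaxed molecules of the two sides.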